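`CC(=O)[N:6]=[S@:4](c1ccco1)[CH2:7][C:1](C)=[CH2:9]`

An acetyl group sits on N6 and a furan ring on S4 in the step drawn as `CC(=O)[N:6]=[S@:4](c1ccco1)[CH2:7][C:1](C)=[CH2:9]>>CC(=O)[N:6]([CH2:9][C:1](C)=[CH2:7])[S:4]c1ccco1`. The step drawn here, read from left to right, is a [2,3] rearrangement of an allyl sulfilimine to an N-allyl sulfenamide. The furan ring is bound to S4 through the ring carbon beside the ring oxygen, and the acetyl group is bound to N6 through its carbonyl carbon. On the reactant side, the sulfilimine, S4 carries three partners: the furan ring, N6 through a double bond, and the methylene carbon C7. Drawn with a defined configuration, S4 is a stereocentre there. C7 is joined to C1, which bears a methyl group and a double bond to the terminal methylene carbon C9. On the product side, the sulfenamide, N6 carries three partners: the acetyl group, S4 through a single bond, and C9. S4 has two partners, N6 and the furan ring, and its stereocentre is gone. C9-N6 is the new bond, and C7-S4 breaks. C1-C7 rises to a double bond, with C7 now the terminal methylene carbon, and C9-C1 drops to a single bond. A reaction energy is the difference between the reactant and the product, each at its lowest located minimum; electronic energies in the gas phase are used throughout; both levels are run on one set of geometries, from B3LYP-D3(BJ)/def2-SVP. This step's reaction energy reads -33.1 kcal/mol at B3LYP-D3(BJ)/def2-SVP and -25.9 kcal/mol at ωB97M-V/def2-TZVP: a shift of +7.2 kcal/mol. Over 70 counted steps of this class, the median shift is +6.8 kcal/mol and eight of ten fall between +5.8 kcal/mol and +8.2 kcal/mol; this step, one of those counted, lies inside that span. As to a further step of the class, add 6.8 kcal/mol to its reaction energy at B3LYP-D3(BJ)/def2-SVP to estimate the one at ωB97M-V/def2-TZVP; 1.4 kcal/mol is the margin, that span's farthest reach from its median; the margin tells how well the one level can stand in for the other in this class, not how accurate either is. Applied to this step, the rule turns -33.1 kcal/mol into -26.3 kcal/mol (plus 6.8 kcal/mol), against -25.9 kcal/mol at ωB97M-V/def2-TZVP, a gap of 0.4 kcal/mol, inside the margin; if the 6.8 kcal/mol is left out, the gap comes to 7.2 kcal/mol.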